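I begin at the reactant end, with every bond as drawn and none of them changed yet. The whole step on the page is `[CH:9]#[CH:3].c1ccc2c(c1)O[B:7]([Br:2])O2>>c1ccc2c(c1)O[B:7](/[CH:9]=[CH:3]\[Br:2])O2`. As drawn, from left to right, this step is a haloboration of an alkyne, boron and the halogen adding to one side over four centres.

I read the left side now. The alkyne `[CH:9]#[CH:3]` has C9 and C3 joined by a triple bond, each carbon with one hydrogen. Its partner is `[Br:2][B:7]1Oc2ccccc2O1`. That molecule holds a five-membered ring fused to a six-membered carbon ring. B7 is bonded to two oxygens and to Br2. Now the right side. C9 carries B7, C3 carries Br2, and a double bond joins the two carbons. Br2 is on B7 on the left and on C3 on the right.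

I can name the changes now. C9-B7 forms. C3-Br2 forms. B7-Br2 breaks. That makes two new bonds and one lost bond, and the ring with its oxygens stays as drawn. That settles the drawing. I move on to the path.

What is open is how this runs, and I want my terms fixed before any number. For energies, the level is B3LYP-D3(BJ)/def2-SVP in the gas phase and the energies are given in electronic energy, unless something else is named; a barrier is counted from the complex of the two partners. For bonds, the bond orders are of Wiberg's kind, in the IAO basis.

The atoms to watch now are C9, B7, C3 and Br2. 25% into the stretch of the path in which the bonds change, the electronic energy at B3LYP-D3(BJ)/def2-SVP in the gas phase stands at 28.0 kcal/mol above the complex of the two partners; C9-B7 is 1.78 Å long (bond order 0.54), C3-Br2 is 2.66 Å long (0.20), B7-Br2 is 2.07 Å long (0.85).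

Where does the transition state lie? The transition state lies at 30% of the stretch of the path in which the bonds change. At that saddle point I have a barrier of 28.6 kcal/mol in electronic energy above the complex of the two partners at B3LYP-D3(BJ)/def2-SVP in the gas phase. Beside it stands a barrier of 34.0 kcal/mol in electronic energy above the complex of the two partners at ωB97M-V/def2-TZVP//B3LYP-D3(BJ)/def2-SVP in the gas phase.

How much of the change in bond order is done at the transition state? The three forming and breaking bonds have made 42% of their change in bond order at the transition state, on average: by that measure (under 40% early, over 60% late) it is central; where it lies on the way, in per cent of the stretch, is another measure.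

Which bond has come furthest there? At the transition state, C9-B7 is further along than C3-Br2. At the transition state, B7-Br2 is less advanced than C9-B7.

Do C3-Br2 and B7-Br2 change together or one after the other? Along the path C3-Br2 and B7-Br2 change together. The path has a single stage.

I turn to Br2 now, with C3 and B7 beside it. 99% into the stretch of the path in which the bonds change, the electronic energy at B3LYP-D3(BJ)/def2-SVP in the gas phase stands at 15.4 kcal/mol below the complex of the two partners; C9-B7 is 1.56 Å long (bond order 0.96), C3-Br2 is 1.90 Å long (1.02), B7-Br2 is 2.89 Å long (0.07).

The point at 99% of that stretch is not the path's end: its energy stands 8.4 kcal/mol above the minimum at the product end of the path. The calculation gives a reaction energy of -23.8 kcal/mol in electronic energy between the minima at the two ends of the path at B3LYP-D3(BJ)/def2-SVP in the gas phase.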